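The reaction `C[C:5](C)=[S+:4][O-:2].c1coc([C:1]#[CH:6])n1>>C[C:5]1(C)[S:4][O:2][C:1](c2ncco2)=[CH:6]1` has two new bonds to make, C5-C6 and O2-C1, and nothing to break outright. C5-S4 drops to a single bond, and C6-C1 drops to a double bond. Start with the partner on the left, `C[C:5](C)=[S+:4][O-:2]`. Its sulfur S4 carries a formal positive charge and is joined to two atoms: the carbon C5, by a double bond, and the oxygen O2, which carries a formal negative charge. C5 bears two methyl groups and no hydrogen. The three atoms C5, S4 and O2 make a chain, and its two ends, C5 and O2, are the atoms that take up the new bonds. The other partner, `[CH:6]#[C:1]c1ncco1`, offers two atoms: the terminal carbon C6, which holds the one hydrogen of the triple bond, and the inner carbon C1, which is attached to the oxazole ring at the ring carbon lying between its oxygen and its nitrogen. Three atoms and two atoms can close one ring of five. Which end meets which? In the product `C[C:5]1(C)[CH:6]=[C:1](c2ncco2)[O:2][S:4]1`, the methyl-bearing C5 is joined to the terminal C6, and O2 is joined to the oxazole-bearing C1. Read round the drawn ring: C5, S4, O2, C1, C6, and back to C5. S4 now has single bonds to C5 and O2, and the formal charges are gone. C5 has four single bonds, to its two methyl groups, to S4 and to C6. The bond between C1 and C6 is the sole double bond of the new ring, C6 keeps its hydrogen, and the oxazole ring is drawn the same on both sides. At the saddle point the reacting atoms form a ring of five atoms.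

No structure was relaxed in a solvent: each number there rests on single points at the gas-phase geometries and is set against the gas phase; energies are electronic, at B3LYP-D3(BJ)/def2-SVP, the barrier counted from the complex of the two partners; 0.5 kcal/mol or less counts as about the same. The calculation finds a barrier of 21.3 kcal/mol in the gas phase. In the conductor-like model acetonitrile lowers the barrier by 0.8 kcal/mol and toluene lowers it by 0.3 kcal/mol: the second counts as about the same as in the gas phase. In SMD acetonitrile lowers the barrier by 1.3 kcal/mol and toluene lowers it by 0.5 kcal/mol: the second counts as about the same as in the gas phase. The conductor-like model and SMD lie within 0.5 kcal/mol of each other in the barrier, for each solvent. The charges are IAO charges. The labelled atoms are C1 and C6 of the triple bond, C5 and S4 of the double bond, and O2; at them C5-C6 and O2-C1 form, C5-S4 drops to a single bond, and C6-C1 drops to a double bond. At the transition state the labelled atoms bear 0.32 e less charge, signs aside, than at the reactant end of the path. Take 100 steps computed alike whose labelled atoms bear over 0.10 e less charge, signs aside, at the transition state: acetonitrile in the conductor-like model lowers the barrier in 31 of them, leaves it about the same in 35 and raises it in 34; this step is among the 31 with the lower barrier; in SMD acetonitrile lowers this step's barrier. On the same geometries the more reliable ωB97M-V/def2-TZVP gives this step a gas-phase barrier of 29.0 kcal/mol.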